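A: Read the drawing before anything else. The reactant is `CNC(C)(C)[CH:6](O)[OH:5]`. C6 bears one hydrogen, H6, and two hydroxyl groups. One of these hydroxyl groups is O5 with H5. The fourth neighbour of C6 is a quaternary carbon that bears two methyl groups and a methylamino group.

B: And the products?

A: They are `CNC(C)(C)[C:6](O)=[O:5]` and `[H][H]`. Between the two drawings C6-H6 breaks and O5-H5 breaks. H5-H6 forms. C6-O5 rises to a double bond. The untouched hydroxyl group stays on C6, so the product is a carboxylic acid.

B: Four reacting atoms, then. What ring do they make at the saddle point?

A: A ring of four atoms: C6, H6, H5 and O5.

B: What would one say without any numbers?

A: A forecaster saw only the structures. The forecaster reasoned that the small ring comes at a geometric price, and it reasoned that the two hydrogens have to be pushed against their mutual repulsion. The forecaster pictured the two old bonds to hydrogen as partly broken with the new bond only partly made, so it expected a costly climb. The forecaster thought that the second hydroxyl group on C6 would stabilise the forming carbonyl group by lone-pair donation and would take something off that cost. The quaternary neighbour was expected to ease positive character on C6, but the forecaster judged it too remote to change the picture.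

B: And the geometry?

A: The forecaster expected a fairly short contact between the two hydrogens, with that bond beyond the middle of its change. The oxygen-hydrogen bond was expected to be stretched. The forecaster concluded that the new bond would be the one further along.

B: Whose calculation do we check this against?

A: The saddle point and the energies, at B3LYP-D3/TZVP, come from the RGD1 data set, which assigned the saddle point to this reaction with a trained classifier and reports no path followed from it at a DFT level; ours, on the data set's geometries, are the bond orders and charges, at B3LYP-D3(BJ)/def2-SVP. On the energies to come: what follows is electronic energy at B3LYP-D3/TZVP in the gas phase wherever nothing else is named, with each barrier counted from the reactant as the data set optimised it on its own.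

B: Lengths, please.

A: The calculation puts H5-H6 at 1.04 Å and C6-H6 at 1.56 Å and O5-H5 at 1.30 Å at the transition state.

B: How does that sit with the two lengths named blind?

A: On the new bond: the forecast of 0.95 Å for H5-H6 was 0.09 Å too short, which counts as a hit. On the hydroxyl bond: the forecast of 1.30 Å for O5-H5 was exactly right, which counts as a hit.

B: A length is one thing. How far has each bond changed?

A: A word on terms: by bond order is meant the Wiberg bond order in the IAO basis, by charge the IAO charge, at B3LYP-D3(BJ)/def2-SVP on the data set's geometries. On the two breaking bonds: O5-H5 stands at 66% of its change in bond order at the transition state, and C6-H6 stands at 62% of its change in bond order. On the forming bond: H5-H6 stands at 31% of its change in bond order. By that measure, the guess that this bond would be beyond the middle of its change does not hold.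

B: So which of the two bonds at H5 has come further?

A: On that pair: the blind forecast that H5-H6 would be further along than O5-H5 at the transition state does not hold: at the transition state, O5-H5 is further along than H5-H6.

B: Is there charge separation between the two hydrogens in the ring?

A: The calculation gives a charge of -0.16 e on H6 at the transition state and a charge of 0.30 e on H5.

B: Does the saddle point look like either side?

A: On its position: the transition state is central.

B: Now the height.

A: The calculation gives a barrier of 75.6 kcal/mol in electronic energy at B3LYP-D3/TZVP in the gas phase (above the reactant as the data set optimised it on its own). On the blind value: the blind forecast of 78.0 kcal/mol for the barrier in electronic energy at B3LYP-D3/TZVP in the gas phase (above the reactant as the data set optimised it on its own) was 2.4 kcal/mol too high.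

B: How do the two sides compare?

A: The calculation gives an 8.1 kcal/mol reaction energy in electronic energy at B3LYP-D3/TZVP in the gas phase (between the molecules of the two sides, each as the data set optimised it on its own).

B: And the way back, dihydrogen onto the acid?

A: For that direction the calculation gives a reverse barrier in electronic energy at B3LYP-D3/TZVP in the gas phase (above the separate products, each as the data set optimised it on its own) that comes to 67.5 kcal/mol.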